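The bonds to be made and broken stand in `C[Si:5](C)(C)[CH2:2][C:7](c1ccncc1)=[O:9]>>C[Si:5](C)(C)[O:9][C:7](c1ccncc1)=[CH2:2]`: Si5-O9 forms, and Si5-C2 breaks. The left side is `C[Si:5](C)(C)[CH2:2][C:7](=[O:9])c1ccncc1`, a ketone: the carbonyl carbon C7 carries the oxygen O9 and a pyridine ring, and its third neighbour is the methylene carbon C2, which carries the trimethylsilyl group through Si5. The right side is `[CH2:2]=[C:7]([O:9][Si:5](C)(C)C)c1ccncc1`, a silyl enol ether: O9 stands between C7 and Si5, and C2 is a terminal methylene end doubly bonded to C7. As drawn, from left to right, this step is a 1,3-shift of a silyl group from carbon to oxygen.

Four atoms carry the change, and the step can be read atom by atom. Si5 starts on C2 and ends on O9. It has three methyl groups on both sides of the arrow, so the group that moves is the same trimethylsilyl group from start to finish. Si5-O9 forms, and it is the one bond drawn new on the right. Si5-C2 breaks, and it is the one bond drawn on the left that is gone on the right. Between these two changes lies the chain of C2, C7 and O9, whose atoms stay linked in the same sequence: C2-C7 rises to a double bond, and C7-O9 drops to a single bond.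

The groups on that chain are the same on both sides, apart from the silicon. C2 bears two hydrogens on the left and on the right, and on the left it also bears Si5. C7 bears no hydrogen; beyond C2 and O9, its one substituent is the pyridine ring, a six-membered ring with one nitrogen, joined to C7 through the ring carbon opposite that nitrogen. O9 bears nothing but C7 on the left and gains Si5 on the right. No hydrogen changes its atom in this step. One neutral molecule stands on each side of the arrow, and the two are isomers.

How far a bond has come means the share that it has made of its change in Wiberg bond order between the path's two ends; energies are electronic, at B3LYP-D3(BJ)/def2-SVP, in the gas phase, counted from the minimum at the reactant end of the path. The step has a barrier of 34.2 kcal/mol and a reaction energy of -7.8 kcal/mol. The saddle point has Si5-O9 at 2.00 Å (bond order 0.39) and Si5-C2 at 2.30 Å (bond order 0.36). There the two forming and breaking bonds have come 54% of their way on the mean; in its class, 56 steps computed alike, the median is 54% and eight of ten lie between 52% and 55%: this step lies at that median. Halved at the median of their reaction energies, -7.7 kcal/mol, these steps show a median of 54% at the saddle points of the more downhill half and of 54% in the other half: within a point of each other: in this class the two halves do not part; this step is of the more downhill half. Three classes, computed alike and ordered by their median reaction energies, each with that median and, behind it, the median of how far the bonds have come at its saddle points: 258 steps of the kind a 1,3-dipolar cycloaddition of an azomethine ylide to an alkene: -43.0 kcal/mol, 27%; this step's own class, 56 steps: -7.7 kcal/mol, 54%; 38 steps of the kind an uncatalysed transfer of two hydrogens from an alcohol to an imine: +2.2 kcal/mol, 52%. Eight of ten or more of the steps of this step's class keep within 2 points of its median; allow for as much on a next step of the class.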